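Notes on `C[N:2]=[N+:8]=[N-:7].CN(C)C(=O)[CH:5]=[CH2:1]>>CN(C)C(=O)[C@@H:5]1[N:7]=[N:8][N:2](C)[CH2:1]1`.

The forecaster reasoned that the amide carbonyl would pull electron density out of the alkene. As drawn, from left to right, this step is a 1,3-dipolar cycloaddition of an azide to an alkene. Partner A is `C[N:2]=[N+:8]=[N-:7]`, which bears N2, N7 and N8, and partner B is `[CH2:1]=[CH:5]C(=O)N(C)C`, which bears C1 and C5.

Reading the drawing slowly, for my own benefit. N2 carries the methyl group and is joined to N8, the middle nitrogen of the chain, and N7 is the terminal nitrogen. C5 carries the dimethylamide group, and C1 is the methylene end of the alkene. Two bonds form: N2-C1 and N7-C5. They close a ring of five atoms, giving `C[N:2]1[CH2:1][C@H:5](C(=O)N(C)C)[N:7]=[N:8]1`, where the methyl group still sits on N2 and the dimethylamide group still sits on C5. C1-C5 drops to a single bond, and N2-N8 drops to a single bond as well.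

Now the forecast, before any numbers. The forecaster reasoned that donation from the azide into the alkene should be the main interaction. It mistakenly assumed that N7 would carry the nucleophilic character of the dipole, though the nucleophilic end of an azide is the substituted nitrogen, here N2. C5 was wrongly thought to be the site most activated toward nucleophilic attack; the amide in fact activates the far carbon, C1. The forecaster expected the two forming bonds to be unequal. It expected N7-C5 to be the shorter of the two at the transition state and N2-C1 to be the longer. The forecaster pictured both bonds as still long compared to the product. It concluded that the transition state would be central. For the energy, the forecaster reasoned that azide additions to amide-activated alkenes would be sluggish and strongly penalized by entropy. It guessed a free-energy barrier above the separated molecules from that reasoning.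

Now the calculation, geometry to begin with. The saddle point is a true one, with a single imaginary frequency of 418i cm-1. The reacting atoms form a ring of five atoms there, in the s-cis form: the oxygen of the carbonyl group on C5 stands on the same side of its bond to C5 as the double bond C1-C5. The optimised structure has an N2-C1 distance of 2.04 Å at the transition state. The forecast of 2.35 Å for N2-C1 came out 0.31 Å too long. Its partner bond comes out with an N7-C5 distance of 2.27 Å. The forecast of 2.15 Å for N7-C5 came out 0.12 Å too short, which counts as a hit. The guess that N7-C5 would be the shorter forming bond does not hold: N2-C1 is the shorter. For scale, the ring at the end of the path has an N2-C1 distance of 1.46 Å at the product end of the path and an N7-C5 distance of 1.50 Å.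

Electron bookkeeping comes next, and here the bond orders are of Wiberg's kind, in the IAO basis and the charges are IAO charges, at B3LYP-D3(BJ)/def2-SVP. The new bonds stand at an N2-C1 bond order of 0.39 at the transition state and an N7-C5 bond order of 0.30. The bonds inherited from the two partners show an N2-N8 bond order of 1.42, a C1-C5 bond order of 1.52 and an N8-N7 bond order of 2.14. Bond by bond, N2-C1 has made 40% of its change in bond order, and N7-C5 has made 31% of its change in bond order. On average the two forming bonds stand at 35% of their change in bond order. The blind forecast that the transition state would be central does not hold: the transition state is early. Along the path the bonds change in one stage. As for the motion across the saddle point, of the stretching of the two forming bonds in the imaginary mode, N2-C1 makes up 54%.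

Charge is worth a note too. Partner A has given up 0.04 e of charge at the transition state, and partner B has taken up 0.04 e of charge at the transition state. At one end of the new ring the pair to compare is -0.27 e on N2 at the reactant end of the path and -0.17 e on N2 at the transition state. On the carbon bearing the amide the pair is -0.19 e on C5 at the reactant end of the path and -0.23 e on C5 at the transition state.

The frontier orbitals begin with the HOMO of partner A at -7.0 eV at B3LYP-D3(BJ)/def2-SVP and the LUMO of partner A at -0.8 eV at B3LYP-D3(BJ)/def2-SVP. Across from them stand the HOMO of partner B at -6.5 eV at B3LYP-D3(BJ)/def2-SVP and the LUMO of partner B at -1.1 eV at B3LYP-D3(BJ)/def2-SVP. The gap from the HOMO of partner A to the LUMO of partner B at B3LYP-D3(BJ)/def2-SVP, 6.0 eV, and the gap from the HOMO of partner B to the LUMO of partner A at B3LYP-D3(BJ)/def2-SVP, 5.8 eV, are about the same.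

Energies at last. Unless something else is named, an energy here is a free energy (low modes after Grimme, 1 atm) at ωB97M-V/def2-TZVP on geometries from B3LYP-D3(BJ)/def2-SVP in the gas phase and a barrier is counted from the separated molecules. The bill for reshaping opens with 19.4 kcal/mol of electronic energy to distort partner A into its transition-state shape at B3LYP-D3(BJ)/def2-SVP in the gas phase. The second item on it is 6.1 kcal/mol of electronic energy to distort partner B into its transition-state shape at B3LYP-D3(BJ)/def2-SVP in the gas phase. On the other side of the ledger stands an electronic interaction energy of -17.6 kcal/mol between the two distorted partners at the transition state at B3LYP-D3(BJ)/def2-SVP in the gas phase. For the step as a whole, the calculation has a -14.9 kcal/mol reaction energy in free energy (low modes after Grimme, 1 atm) between the separate, relaxed molecules of the two sides at ωB97M-V/def2-TZVP//B3LYP-D3(BJ)/def2-SVP in the gas phase. The height of the pass remains. One figure for it is a barrier of 8.0 kcal/mol in electronic energy above the separated molecules at B3LYP-D3(BJ)/def2-SVP in the gas phase. The figure to keep is a barrier of 27.9 kcal/mol in free energy (low modes after Grimme, 1 atm) above the separated molecules at ωB97M-V/def2-TZVP//B3LYP-D3(BJ)/def2-SVP in the gas phase. The blind forecast of 28.5 kcal/mol for the barrier in free energy (low modes after Grimme, 1 atm) above the separated molecules at ωB97M-V/def2-TZVP//B3LYP-D3(BJ)/def2-SVP in the gas phase came out 0.6 kcal/mol too high, which counts as a hit.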